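Read from the drawn structures, the diene is the five-membered ring `o1[cH:9][cH:6][cH:7][cH:3]1`, in which the ring oxygen is bonded to both reacting termini, C9 and C3. Its partner is `O=C1C=CC(=O)[CH:1]=[C:8]1Cl`, a six-membered ring with two carbonyl groups. The reacting alkene of this partner is C8-C1: C8 bears the chlorine, C1 bears a hydrogen, and each of the two carbons is bonded to one of the carbonyl carbons. The second alkene of that ring carries no chlorine and appears unchanged in the product `O=C1C=CC(=O)[C@@H:1]2[C@H:3]3O[C@H:9]([CH:6]=[CH:7]3)[C@:8]12Cl`.

Two bonds form, C9-C8 and C3-C1. In the drawn structures C8-C1 drops to a single bond, as do C9-C6 and C7-C3, while C6-C7 rises to a double bond. The reacting atoms form a ring of six atoms at the transition state, and the arrangement located is the endo one.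

How high is the barrier of this single saddle point, and how does the quoted value depend on the kind of energy and on the level chosen? A convention has to be fixed at this point: unless something else is named, an energy here is an electronic energy at ωB97M-V/def2-TZVP on geometries from B3LYP-D3(BJ)/def2-SVP in the gas phase, and a barrier is counted from the separated molecules.

On that convention the calculation yields a barrier in electronic energy above the separated molecules at ωB97M-V/def2-TZVP//B3LYP-D3(BJ)/def2-SVP in the gas phase that comes to 16.7 kcal/mol. With the vibrational ground state included, the same saddle point has a barrier in electronic energy with zero-point energy above the separated molecules at ωB97M-V/def2-TZVP//B3LYP-D3(BJ)/def2-SVP in the gas phase that comes to 17.8 kcal/mol. The enthalpy of activation is the difference in enthalpy between the saddle point and the reactants, that is, the electronic energy difference together with the zero-point and thermal terms. Here it is a barrier in enthalpy above the separated molecules at ωB97M-V/def2-TZVP//B3LYP-D3(BJ)/def2-SVP in the gas phase that comes to 17.2 kcal/mol, and going from electronic energy to enthalpy at B3LYP-D3(BJ)/def2-SVP in the gas phase moves the barrier, counted from the separated molecules, by 0.5 kcal/mol, which counts as about the same. The step to free energy is next: going from electronic energy to free energy (harmonic, 1 atm) at B3LYP-D3(BJ)/def2-SVP in the gas phase raises the barrier, counted from the separated molecules, by 14.2 kcal/mol. The resulting quantity is a barrier in free energy (harmonic, 1 atm) above the separated molecules at ωB97M-V/def2-TZVP//B3LYP-D3(BJ)/def2-SVP in the gas phase that comes to 30.9 kcal/mol. With the other treatment of the low modes the computed value is a barrier in free energy (low modes after Grimme, 1 atm) above the separated molecules at ωB97M-V/def2-TZVP//B3LYP-D3(BJ)/def2-SVP in the gas phase that comes to 31.1 kcal/mol. For the other standard state with harmonic modes, the result is a barrier in free energy (harmonic, 1 M) above the separated molecules at ωB97M-V/def2-TZVP//B3LYP-D3(BJ)/def2-SVP in the gas phase that comes to 29.0 kcal/mol.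

What do other levels give on the same geometries? Side by side, the barrier in electronic energy above the separated molecules in the gas phase, always with the saddle point and the minima on both sides as optimised at B3LYP-D3(BJ)/def2-SVP, comes to 14.9 kcal/mol at B3LYP-D3(BJ)/def2-SVP, 24.7 kcal/mol at B3LYP/6-31G(d), 13.4 kcal/mol at PBE0-D3(BJ)/def2-TZVP, 16.6 kcal/mol at ωB97X-D/6-311+G(d,p) and 16.7 kcal/mol at ωB97M-V/def2-TZVP. Against the level of the geometry itself, in electronic energy in the gas phase, the change from B3LYP-D3(BJ)/def2-SVP to B3LYP/6-31G(d)//B3LYP-D3(BJ)/def2-SVP raises the barrier, counted from the separated molecules, by 9.8 kcal/mol. For the next level, in electronic energy in the gas phase, the change from B3LYP-D3(BJ)/def2-SVP to PBE0-D3(BJ)/def2-TZVP//B3LYP-D3(BJ)/def2-SVP lowers the barrier, counted from the separated molecules, by 1.5 kcal/mol. For the remaining comparison, in electronic energy in the gas phase, the change from B3LYP-D3(BJ)/def2-SVP to ωB97X-D/6-311+G(d,p)//B3LYP-D3(BJ)/def2-SVP raises the barrier, counted from the separated molecules, by 1.7 kcal/mol.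

Returning to the convention of this discussion, and with both changes of the free-energy treatment applied, the saddle point has a barrier in free energy (low modes after Grimme, 1 M) above the separated molecules at ωB97M-V/def2-TZVP//B3LYP-D3(BJ)/def2-SVP in the gas phase that comes to 29.2 kcal/mol.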